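`O=c1o[cH:5][cH:4][cH:3][cH:9]1.Cc1ccc([CH:2]=[CH2:8])cc1>>Cc1ccc([C@H:2]2[C@@H:9]3C(=O)O[C@@H:5]([CH:4]=[CH:3]3)[CH2:8]2)cc1`

`O=c1o[cH:5][cH:4][cH:3][cH:9]1.N#CC[CH:2]=[CH2:8]>>N#CC[C@H:2]1[C@@H:9]2C(=O)O[C@@H:5]([CH:4]=[CH:3]2)[CH2:8]1`

Each of the two reactions drawn here, read from left to right, is a Diels-Alder reaction of a 2-pyrone with an alkene.

The single change between the two structures: the group on C2 of the alkene is a substituted benzene ring in the 4-methylphenyl member and a short nitrile chain in the cyanomethyl member. The pyrone is the same molecule in both, a six-membered ring made of C9, C3, C4, C5, the ring oxygen and the carbonyl carbon. C9 is bonded to the carbonyl carbon and C5 to the ring oxygen, and the four carbons C9, C3, C4 and C5 serve as the diene. The alkene brings two carbons: C2, which carries the group, and C8, a bare methylene end.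

Both members make the same two new bonds: C9-C2 forms and C5-C8 forms. No bond breaks as drawn. C2-C8 drops to a single bond, C9-C3 and C4-C5 each drop to a single bond, and C3-C4 rises to a double bond.

The changed group sits directly on a reacting atom: C2 is one end of the new C9-C2 bond. In the 4-methylphenyl member, C2 holds a ring carbon of the benzene ring, with the methyl group at the opposite ring position. In the cyanomethyl member, C2 holds a methylene carbon that carries the cyano group.

Each product is a bridged bicycle with bridgeheads C9 and C5, joined by three two-atom bridges: the carbonyl carbon with the ring oxygen, C3 with C4, and C2 with C8. The lactone survives, and the group stays on C2.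

No structure is optimised anew in the solvent model: the geometries are the gas-phase ones; the zero of both barriers is the separated molecules; which barrier is the lower is said only for gaps over 1.0 kcal/mol; the numbers compared are electronic energies at B3LYP-D3(BJ)/def2-SVP.

In the gas phase one finds a barrier of 13.3 kcal/mol for the 4-methylphenyl member and of 15.8 kcal/mol for the cyanomethyl member, a gap of 2.5 kcal/mol with the 4-methylphenyl member as the lower.

The 4-methylphenyl member's barrier stands at 13.3 kcal/mol and the cyanomethyl member's at 16.2 kcal/mol in a conductor-like polarizable continuum model of toluene: the two lie 2.9 kcal/mol apart, and the 4-methylphenyl member has the lower barrier.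

From the gas phase to the conductor-like model of toluene the 4-methylphenyl member's barrier moves by 0.0 kcal/mol and the cyanomethyl member's by +0.4 kcal/mol; the cyanomethyl member's barrier less the 4-methylphenyl member's makes a gap of +2.5 kcal/mol before the change and of +2.9 kcal/mol after, a move of 0.4 kcal/mol.

Across 178 counted pairs of 125 reactions in this class, a gap moves by 0.3 kcal/mol in the median where a barrier moves by 0.3 kcal/mol (sizes alone), and by 0.6 kcal/mol or less in eight pairs of ten; of the 128 pairs whose gap is called in the gas phase, the order in the conductor-like model of toluene is the same in 120, the reverse in none and too close to call in 8; the count takes in this pair too.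

For a further pair of this class, carry the gap over from the gas phase to the conductor-like model of toluene unchanged and allow 0.6 kcal/mol, which covers eight cases of ten; the barriers themselves move no further in this class: 0.3 kcal/mol in the median against 0.3 kcal/mol; what is counted is what the change of medium does to a pair's gap, not the error of the continuum model.

This pair's own move of the gap, 0.4 kcal/mol, lies within the 0.6 kcal/mol that covers eight cases of ten; the 4-methylphenyl member has the lower barrier in the gas phase and in the conductor-like model of toluene alike: the order holds.

How often such an estimate holds was counted on some computed cases of the class; for further cases it may hold less often.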